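`CC(C)[C:4]#[N+:3][O-:6].CS[CH:8]=[CH2:7]`

Before any number is trusted, what has to happen to the bonds? C4-C8 forms and O6-C7 forms, and these join `CC(C)[C:4]#[N+:3][O-:6]` to `CS[CH:8]=[CH2:7]`. In the drawn structures C4-N3 drops to a double bond and C8-C7 drops to a single bond. The outcome is `CS[C@H:8]1[C:4](C(C)C)=[N:3][O:6][CH2:7]1`, in which C4, N3, O6, C7 and C8 are linked into one cycle; the isopropyl group stays on C4 and the methylthio group stays on C8. At the saddle point the reacting atoms form a ring of five atoms.

Where do the structures come from? The saddle point and the minima on both sides were optimised at B3LYP-D3(BJ)/def2-SVP in the gas phase. Every other level named below is a single point on those same structures.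

What then is still open? How high is the barrier, and by how much does the answer depend on the level that is asked? A sceptic wants the convention settled ahead of any energy: what follows is electronic energy at B3LYP-D3(BJ)/def2-SVP in the gas phase wherever nothing else is named, with each barrier counted from the separated molecules.

The shifts are taken one level at a time, starting from the level of the geometries. What does the second level do to the barrier? In the calculation, set against B3LYP-D3(BJ)/def2-SVP, M06-2X/6-31G(d)//B3LYP-D3(BJ)/def2-SVP raises the barrier, counted from the separated molecules, by 4.2 kcal/mol, both in electronic energy in the gas phase. And the third level? Here, set against B3LYP-D3(BJ)/def2-SVP, ωB97X-D/def2-TZVP//B3LYP-D3(BJ)/def2-SVP raises the barrier, counted from the separated molecules, by 7.7 kcal/mol, both in electronic energy in the gas phase.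

With the shifts known, what are the barriers themselves? In the same order of levels, the barrier in electronic energy above the separated molecules in the gas phase, always with the saddle point and the minima on both sides as optimised at B3LYP-D3(BJ)/def2-SVP, comes to 10.5 kcal/mol at B3LYP-D3(BJ)/def2-SVP, 14.7 kcal/mol at M06-2X/6-31G(d) and 18.2 kcal/mol at ωB97X-D/def2-TZVP.

One question remains: what does the ring closure give back, once both new bonds are made? At the level of the geometries the computed result is a -42.6 kcal/mol reaction energy in electronic energy between the separate, relaxed molecules of the two sides at B3LYP-D3(BJ)/def2-SVP in the gas phase. The second level yields a -51.7 kcal/mol reaction energy in electronic energy between the separate, relaxed molecules of the two sides at M06-2X/6-31G(d)//B3LYP-D3(BJ)/def2-SVP in the gas phase. The third level yields a -42.8 kcal/mol reaction energy in electronic energy between the separate, relaxed molecules of the two sides at ωB97X-D/def2-TZVP//B3LYP-D3(BJ)/def2-SVP in the gas phase.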